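`C1CO[B:4]([CH2:6][C:2]#[CH:9])O1.COC[CH:8]=[O:7]`

Two bonds have to be made, C9-C8 and B4-O7, and one has to be broken, C6-B4, in the reaction as drawn: `C1CO[B:4]([CH2:6][C:2]#[CH:9])O1.COC[CH:8]=[O:7]>>COC[C@@H:8]([CH:9]=[C:2]=[CH2:6])[O:7][B:4]1OCCO1`. The step drawn here, read from left to right, is a propargylboration of an aldehyde, in which the far end of the triple bond takes the carbonyl carbon over a ring of six. Two molecules stand on the reactant side. The first, `[CH:9]#[C:2][CH2:6][B:4]1OCCO1`, is the cyclic ethylene glycol ester of propargylboronic acid: boron B4 lies in a ring of five atoms, and its one carbon substituent is the methylene carbon C6, bonded to C2 of the triple bond. C9 is the terminal carbon of that triple bond and carries one hydrogen. The second, `COC[CH:8]=[O:7]`, is methoxyacetaldehyde, with C8 as its carbonyl carbon, O7 as its carbonyl oxygen and a methoxymethyl group on C8. One molecule stands on the product side: `[CH2:6]=[C:2]=[CH:9][C@H:8](COC)[O:7][B:4]1OCCO1`, a borate ester of an allenyl alcohol. Its boron B4 carries three oxygens and no carbon, and O7 is the oxygen that joins it to C8. O7-C8 drops to a single bond. C2-C6 rises to a double bond, and C9-C2, triple in the reactant, is a double bond in the product. C9, C2 and C6 make up the allene, with C2 at its centre and C6 as its methylene end. C8 is a stereocentre in the product, drawn in one configuration.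

Everything here is at B3LYP-D3(BJ)/def2-SVP in the gas phase, the geometries and harmonic frequencies too; for both reaction energies the reactant side's energy is taken off the product side's: a difference between the separate, relaxed molecules of the two sides; the class is one in which two molecules become one; free energies are for ideal gases at 298.15 K, each species at 1 atm; the entropy term of a correction is minus that temperature times the change of entropy, so a loss of entropy gives it a plus sign. This step's reaction energy is -47.8 kcal/mol in electronic energy and -30.9 kcal/mol in free energy: a correction of +16.9 kcal/mol. By itself the entropy term is +14.0 kcal/mol: of two molecules' translation and rotation only one molecule's is left in the product; the rest of the correction, +2.9 kcal/mol, is zero-point energy and thermal enthalpy. Across all classes, over 30,148 computed steps in which two molecules become one (none larger than 28 non-hydrogen atoms), the middle one of the corrections is +18.1 kcal/mol; four in five stay between +16.0 kcal/mol and +19.8 kcal/mol; for a similar step of a class not counted here the rule by the count of molecules says: add 18.1 kcal/mol to its electronic reaction energy; margin 2.1 kcal/mol. The margin is too narrow for some kinds of joining, though, whose correction is only about 15 kcal/mol. The 48 steps counted for this class have their median correction at +16.4 kcal/mol, and four in five of the corrections lie between +14.9 kcal/mol and +17.6 kcal/mol; this step lies inside that range. The reaction energy in free energy of a further step of this class is estimated as its electronic reaction energy plus 16.4 kcal/mol, the margin being 1.5 kcal/mol (that range's widest reach from the median: at least four in five of the counted corrections are inside that margin); a margin here is on the correction alone, not on the reaction energy's own accuracy. Here the rule by the count of molecules yields -29.7 kcal/mol and the calculation -30.9 kcal/mol: a gap of 1.2 kcal/mol, inside that rule's margin of 2.1 kcal/mol. By the class's median, -47.8 kcal/mol plus 16.4 kcal/mol, the estimate for this step is -31.4 kcal/mol: a gap of 0.5 kcal/mol to the computed -30.9 kcal/mol, inside the class's margin of 1.5 kcal/mol; here the class's rule comes nearer.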